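What happens when the substrate meets the pyridone in `FC(F)(CO[C@@:6]([NH2+:3]CCC)(c1c(NC(=O)c2ccc(SC(F)(F)F)cc2)scc1)[O-:8])F.[c:9]1([nH:4]cccc1)=[O:10]>>FC(F)(CO[C@:6]([OH:8])(c1c(NC(c2ccc(SC(F)(F)F)cc2)=O)scc1)[NH:3]CCC)F.[c:9]1([OH:10])cccc[n:4]1`, and what is the barrier?

The forecaster's first thought was that the separated charges on nearby atoms would be very costly here. It reasoned that removing them should release a lot of energy. The forecaster concluded that the step should be strongly downhill and that the hydrogens should move with ease. It expected the barrier to come mainly from tightening the cyclic arrangement of the two molecules. It thought that zero-point and thermal corrections could shrink that barrier further.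

Now look at the drawing with me. In the substrate, N3 carries H3 and a positive charge, and O8 on C6 carries a negative charge. In the pyridone, H4 is bonded to N4, and O10 is double-bonded to C9. In the products, the former H4 is bonded to O8 and the former H3 to O10, so two bonds form, O8-H4 and H3-O10, and two break, N3-H3 and N4-H4.

The forecaster judged O8 to be the strongest base present. It reasoned that H4 should therefore move readily toward O8. It thought that O10 should be a weaker base until the ring had lost H4. It expected H3 to have moved slightly less far than H4. It pictured both hydrogens in flight at the transition state. It expected N3-H3 to be stretched beyond a normal ammonium bond. It expected O8-H4 to be formed and to be longer than a finished hydroxyl bond.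

As drawn, the step is a proton relay through 2-pyridone that turns a zwitterionic tetrahedral adduct into the neutral one.

The origin of both geometries and energies is the neural network potential OrbMol v2.

The measure is gas-phase free energy (298 K and 1 atm, low modes treated after Grimme), from the reactant-side minimum, except where stated; in that minimum the molecules form a single complex.

For the height of this step, the calculation arrives at a barrier of 1.8 kcal/mol. The barrier comes from a single starting conformer.

The blind guess of 2.5 kcal/mol for the barrier ended up 0.7 kcal/mol too high.

The step as a whole carries a -2.4 kcal/mol reaction energy, from one end of the path to the other, with the products together as one complex.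

How far have the bonds to the two hydrogens changed at the saddle point? GFN2-xTB provided the bond orders, of Wiberg's kind. Around H4, the structure has O8-H4 with a bond order of 0.49 in the transition structure and N4-H4 with a bond order of 0.38. Around H3, it has N3-H3 with a bond order of 0.68 and H3-O10 with a bond order of 0.20. Beyond the hydrogens, the saddle point shows C6-O8 with a bond order of 1.15, C6-N3 with a bond order of 0.81 and O10-C9 with a bond order of 1.36.

Let us turn to lengths, with the two outer pictures beside each other. The reactant side has N3-H3 measuring 1.04 Å at the path's start and N4-H4 at 1.05 Å at the reactant end of the path. The product side has O8-H4 measuring 0.99 Å in the path's last minimum and H3-O10 at 1.00 Å at the path's end.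

Between those pictures, the computed saddle point has an O8-H4 separation of 1.16 Å at the saddle point.

The forecast of 1.20 Å for O8-H4 came out 0.04 Å too long.

The same structure has an N4-H4 distance of 1.33 Å at the saddle and H3-O10 at 1.47 Å at the saddle point. There remains N3-H3 at 1.11 Å at the transition state.

The forecast of 1.17 Å for N3-H3 lay 0.06 Å too long. The potential stands in for ωB97M-V/def2-TZVPD. A shift fitted to DFT on similar steps lowered the energy of the saddle point by three tenths of a kcal/mol.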